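Take the step as drawn, `C[C:5]1(C)[O:6][CH:1]=[C:3]1c1cccc(F)c1>>C[C:5](C)=[C:3](c1cccc(F)c1)[CH:1]=[O:6]`, and begin with the groups at the reacting atoms. What do you find on C5? Two methyl groups. And on C3? A fluorophenyl ring, with its fluorine meta to the point of attachment. C1 carries a single hydrogen. On the left you have a four-membered ring of three carbons and one oxygen, with one double bond inside it. On the right you have an open chain with an aldehyde at its end.

As drawn, from left to right, this step is a four-electron ring opening of a 2H-oxete.

Now walk through the bonds, and ask first what is gone. O6-C5 breaks, and this is the one sigma bond lost; the ring is open on the product side. What is new, then? You will find no newly joined pair of atoms anywhere in the product. The new bonds are second bonds between atoms already linked. O6-C1 rises to a double bond, and C1 becomes the aldehyde carbon. C3-C5 rises to a double bond. Which bond pays for this? C1-C3, drawn double on the left, drops to a single bond. Where does that leave the fluorophenyl ring? It stands on an alkene carbon, directly beside the aldehyde carbon.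

Throughout this class one molecule becomes another; the two reaction energies told here are taken between the reactant and the product, each at its lowest located minimum, as the product side's energy less the reactant side's; a single level serves throughout, B3LYP-D3(BJ)/def2-SVP in the gas phase, for geometries and harmonic frequencies too; free energies are for ideal gases at 298.15 K, each species at 1 atm. In electronic energy the reaction energy is -18.8 kcal/mol, in free energy -20.4 kcal/mol: this step's correction comes to -1.6 kcal/mol. The number of molecules stays the same, so translation and nearly all rotation carry over: the entropy term alone comes to -1.3 kcal/mol; the remaining -0.3 kcal/mol of the correction comes from zero-point energy and thermal enthalpy. Over all 14,077 computed steps in which one molecule becomes another, whatever their class, none larger than 26 non-hydrogen atoms, around a median of 0.0 kcal/mol, four in five of the corrections lie from -1.7 kcal/mol to +2.8 kcal/mol; for a step whose class is not counted, that gives: the electronic reaction energy as it stands, margin 2.8 kcal/mol. Narrowed to this class (319 counted steps) the median correction is -1.3 kcal/mol and four in five fall between -2.0 kcal/mol and -0.7 kcal/mol; this step lies inside that range. The finer rule puts the reaction energy in free energy of a further step of the class at its electronic reaction energy less 1.3 kcal/mol, margin 0.7 kcal/mol, as far as that range reaches from the median; the margins told here describe the correction's spread, not the reaction energy's accuracy. Here the rule by the count of molecules leaves -18.8 kcal/mol as it stands, and the calculation gives -20.4 kcal/mol: a gap of 1.6 kcal/mol, inside that rule's margin of 2.8 kcal/mol. The class's rule yields -18.8 kcal/mol less 1.3 kcal/mol, that is -20.1 kcal/mol, and leaves 0.3 kcal/mol to the computed -20.4 kcal/mol: inside the class's margin of 0.7 kcal/mol; of the two the class's rule lands nearer.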